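What happens, bond by bond, in the step `N(C1(COC1)c1ccc([C@@H](c2cnccc2)[C:9]([O-:4])=O)cc1)C(=O)c1cc2c(Cl)c(Cl)ccc2n1C.[CH3:3][Cl:8]>>[C@H]([C:9](=O)[O:4][CH3:3])(c1ccc(C2(NC(=O)c3cc4c(n3C)ccc(c4Cl)Cl)COC2)cc1)c1cccnc1.[Cl-:8]`, and how high is its barrier?

O4-C3 has to form and C3-Cl8 has to break. The step is a displacement of halide from an alkyl halide by a carboxylate. O4 carries the formal negative charge of the substrate and is one of the two oxygens on C9. C9 is bonded to a stereocentre that also bears a hydrogen, a pyridine ring and a benzene ring. The para position of that benzene ring carries a four-membered oxetane ring, and the same oxetane carbon carries the amide nitrogen of a dichlorinated indole. C3 is a methyl carbon, with three hydrogens and Cl8 as its neighbours. In the products O4 is part of a neutral methyl ester, and Cl8 stands alone as chloride with the negative charge.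

Three questions are open. How long are O4-C3 and C3-Cl8 at the saddle point? How do O4, C3 and Cl8 line up there? Which partner gives electrons to the other?

The computed saddle point has O4-C3 of length 2.01 Å and C3-Cl8 at 2.25 Å at the saddle point. Beside them stand C3-Cl8 at 1.81 Å at the path's reactant end and O4-C3 at 1.45 Å at the product end. The geometry at C3 has an angle O4-C3-Cl8 of 176° at the transition state.

Next come the bond orders of this structure. For these, GFN2-xTB yielded both the charges and the Wiberg bond orders. The calculation assigns a bond order of 0.34 for O4-C3 at the saddle and a bond order of 0.53 for C3-Cl8. O4 is also bonded to C9, and that bond has a bond order of 1.41 for C9-O4.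

As for the electrons, the substrate has given up charge at the transition state, and the chloromethane has taken up charge at the transition state.

How high does the barrier lie, then? For the energies, barriers count from the separated molecules, as gas-phase free energy (298 K, 1 atm, low modes treated after Grimme), unless said otherwise. The source of the energies and geometries is a neural network potential, OrbMol v2. The calculation yields a 19.0 kcal/mol barrier. The path was followed from one starting conformer.

And on the product side? In the calculation this step has a reaction energy of 14.0 kcal/mol between the separate, relaxed molecules of both sides. The potential was trained to match ωB97M-V with def2-TZVPD. The uphill reaction energy belongs to the gas phase, where nothing solvates the small halide ion; in a polar solvent such an alkylation as a rule runs downhill.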